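At the reactant end of the path, every bond is as drawn on the left of `COc1ccc([CH:2]=[N+:4]=[N-:1])cc1.C/[CH:3]=[CH:9]\C=O>>COc1ccc([C@H:2]2[N:4]=[N:1][C@@H:9](C=O)[C@H:3]2C)cc1`. As drawn, from left to right, this step is a 1,3-dipolar cycloaddition of a diazo compound to an alkene.

Read the partners atom by atom. In the diazo compound, C2 carries one hydrogen and a benzene ring with a methoxy group at the opposite ring position. C2 is joined to N4, and N4 to the terminal N1. As drawn, N4 bears the positive formal charge and N1 the negative one. In the alkene, C3 carries a methyl group, C9 carries the aldehyde group, and C3-C9 is the double bond.

The right side of the drawing shows a ring of five atoms: C2, N4, N1, C9 and C3. Two bonds form, C2-C3 and N1-C9. C3-C9 drops to a single bond, and so does C2-N4. The aldehyde group and the methyl group stay on their carbons.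

Two conventions come in here. Bond orders are Wiberg bond orders in the IAO basis and charges are IAO charges. Unless something else is named, barriers are counted from the complex of the two partners and given in electronic energy, in the gas phase, at B3LYP-D3(BJ)/def2-SVP.

The atoms to look at are C2 and C3 on one side, N1 and C9 on the other: in the calculation, 1% into the stretch of the path in which the bonds change, the electronic energy at B3LYP-D3(BJ)/def2-SVP in the gas phase stands at 5.4 kcal/mol above the complex of the two partners; C2-C3 is 2.67 Å long (bond order 0.08), N1-C9 is 2.72 Å long (0.04).

Where does the transition state lie? The transition state lies at 38% of the stretch of the path in which the bonds change. The reacting atoms form a ring of five atoms there, and the arrangement is s-cis: the non-reacting carbonyl group on C9 has its oxygen on the same side of its bond to C9 as the double bond C3-C9.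

How high is this transition state? The calculation finds a barrier of 13.5 kcal/mol in electronic energy above the complex of the two partners at B3LYP-D3(BJ)/def2-SVP in the gas phase. Beside it stands a barrier of 15.5 kcal/mol in electronic energy above the complex of the two partners at ωB97M-V/def2-TZVP//B3LYP-D3(BJ)/def2-SVP in the gas phase.

How far have the new bonds come at this saddle point? The two forming bonds have made 33% of their change in bond order at the transition state, on average: by that measure (under 40% early, over 60% late) it is early; where it lies on the way, in per cent of the stretch, is another measure.

Which of the two, C2-C3 or N1-C9, has come further there? At the transition state, N1-C9 is less advanced than C2-C3.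

Do these two bonds change together, or one after the other? Along the path C2-C3 changes before N1-C9. C2-C3 reaches half of its change at 42% of the stretch of the path in which the bonds change, and N1-C9 reaches half of its change at 64% of that stretch. The path has a single stage.

The bonds to look at here are C2-C3 and N1-C9: in the computed path, 51% into the stretch of the path in which the bonds change, the electronic energy at B3LYP-D3(BJ)/def2-SVP in the gas phase stands at 11.2 kcal/mol above the complex of the two partners; C2-C3 is 1.95 Å long (bond order 0.63), N1-C9 is 2.27 Å long (0.36). At 51% of that stretch the path is not yet at its end: the energy there lies 26.4 kcal/mol above the minimum at the product end of the path. The step as a whole has a reaction energy of -15.2 kcal/mol in electronic energy between the minima at the two ends of the path at B3LYP-D3(BJ)/def2-SVP in the gas phase. B3LYP-D3(BJ)/def2-SVP puts this step's reaction energy too high: on the same geometries ωB97M-V/def2-TZVP gives -25.2 kcal/mol.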